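How high is the barrier when this tertiary amine meets bromoethane, and what do the two changing bonds look like at the saddle point?

Let us begin with what lay before the forecaster: the drawn structures and the bonds that change, and none of the calculation's numbers. Here is the reaction as drawn: `CC(C)C[N:8](Cc1ccc2c(cccc2)c1)CCCc1ccccc1.C[CH2:4][Br:5]>>CC(C)C[N@@+:8](CCCc1ccccc1)(Cc1ccc2ccccc2c1)[CH2:4]C.[Br-:5]`. The drawing shows a displacement of halide from an alkyl halide by a tertiary amine. Read the drawing with care. In the substrate, N8 carries three carbon groups: an isobutyl group, a phenylpropyl chain and a naphthylmethyl group. In the bromoethane, C4 is the methylene carbon, bonded to Br5 and to a methyl group. N8-C4 forms and C4-Br5 breaks. In the products, N8 bears four carbon groups and a positive formal charge, and the bromine has left as bromide.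

The forecaster reasoned that neutral reactants giving a cation and an anion must separate charge. It reasoned that only the attraction within the developing ion pair would ease that separation. A product-like transition state was expected on those grounds, with the carbon-bromine bond strongly stretched. The forecaster argued that the groups on N8 and the methyl group on C4 should keep the forming nitrogen-carbon bond slightly long. Those same groups were expected to add to the barrier. The forecaster thought that the large arene groups would pull the saddle point down through their attraction to the reacting partners. The alkyl groups should also help by easing the positive charge on nitrogen. In the forecaster's view these effects gave one barrier height and one length for each changing bond.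

Now we can turn to the calculation. The origin of the energies and coordinates is OrbMol v2, which is a neural network potential. Gas-phase electronic energy is meant, counted from the isolated molecules, if nothing else is said.

Start with the height. The calculation gives a 24.0 kcal/mol barrier. The blind forecast of 21.0 kcal/mol for the barrier lay 3.0 kcal/mol too low. The path was followed from one initial conformer.

Next come the structures. Wiberg bond orders and charges stem from GFN2-xTB.

Take the bond that breaks. The optimised structures have C4-Br5 at 1.96 Å in the path's first minimum and a C4-Br5 distance of 2.55 Å at the transition state. The guess of 2.55 Å for C4-Br5 came out right to the printed digit. The same bond carries a C4-Br5 bond order of 0.51.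

Now take the bond that forms. The saddle point carries an N8-C4 bond order of 0.35. Its two lengths are an N8-C4 distance of 1.52 Å at the product end and an N8-C4 distance of 2.01 Å in the transition structure. The forecast of 2.05 Å for N8-C4 turned out 0.04 Å too long. The potential imitates ωB97M-V/def2-TZVPD.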